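The question asks how high the barrier of the step `CS[C:6](=[S:4])[O:3][c:1]1cccc(Br)c1>>CS[C:6]([S:4][c:1]1cccc(Br)c1)=[O:3]` is, and how far that number differs from one level of theory to another.

C1-S4 forms and C1-O3 breaks, in the same step. The aryl ring thus moves its point of attachment from O3 to S4. O3-C6 rises to a double bond, and C6-S4 drops to a single bond. C6 keeps its bond to the sulfur that carries the methyl group, and the bromine stays on its ring carbon, meta to C1. As drawn, from left to right, this step is a 1,3 shift of an aryl group from oxygen to sulfur in O-aryl thiono compounds.

The saddle point and the minima on both sides were optimised at B3LYP-D3(BJ)/def2-SVP, and every other level is a single point on those geometries. Three questions are open. How high is the barrier at the geometry's own level? What do the other levels give? How far does each of them lie from the geometry's own value?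

Here the level is B3LYP-D3(BJ)/def2-SVP in the gas phase, energies are told in electronic energy and a barrier is measured from the reactant at its lowest located minimum, save where something else is named. For this aryl transfer the calculation finds a barrier that comes to 39.8 kcal/mol in electronic energy above the reactant at its lowest located minimum at B3LYP-D3(BJ)/def2-SVP in the gas phase. Two of the other levels change the basis set and keep the functional of the geometry. The first of them gives a barrier that comes to 38.9 kcal/mol in electronic energy above the reactant at its lowest located minimum at B3LYP-D3(BJ)/6-31G(d)//B3LYP-D3(BJ)/def2-SVP in the gas phase. The second gives a barrier that comes to 37.5 kcal/mol in electronic energy above the reactant at its lowest located minimum at B3LYP-D3(BJ)/def2-TZVP//B3LYP-D3(BJ)/def2-SVP in the gas phase. The remaining two levels change the functional and keep the basis set. One of them yields a barrier that comes to 40.7 kcal/mol in electronic energy above the reactant at its lowest located minimum at PBE0-D3(BJ)/def2-SVP//B3LYP-D3(BJ)/def2-SVP in the gas phase. The other yields a barrier that comes to 43.9 kcal/mol in electronic energy above the reactant at its lowest located minimum at ωB97X-D/def2-SVP//B3LYP-D3(BJ)/def2-SVP in the gas phase.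

Now the two ends of the step: how does the product stand against the reactant? The geometry's own level has a reaction energy that comes to -13.4 kcal/mol in electronic energy between the reactant and the product, each at its lowest located minimum at B3LYP-D3(BJ)/def2-SVP in the gas phase. The single points follow in the same order, beginning with a reaction energy that comes to -13.2 kcal/mol in electronic energy between the reactant and the product, each at its lowest located minimum at B3LYP-D3(BJ)/6-31G(d)//B3LYP-D3(BJ)/def2-SVP in the gas phase. The second basis set brings a reaction energy that comes to -15.7 kcal/mol in electronic energy between the reactant and the product, each at its lowest located minimum at B3LYP-D3(BJ)/def2-TZVP//B3LYP-D3(BJ)/def2-SVP in the gas phase. With the first change of functional comes a reaction energy that comes to -13.5 kcal/mol in electronic energy between the reactant and the product, each at its lowest located minimum at PBE0-D3(BJ)/def2-SVP//B3LYP-D3(BJ)/def2-SVP in the gas phase. With the second comes a reaction energy that comes to -13.2 kcal/mol in electronic energy between the reactant and the product, each at its lowest located minimum at ωB97X-D/def2-SVP//B3LYP-D3(BJ)/def2-SVP in the gas phase.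

What remains is the distance of each barrier from the geometry's own value, level by level. Beginning again with the basis sets, set against B3LYP-D3(BJ)/def2-SVP, B3LYP-D3(BJ)/6-31G(d)//B3LYP-D3(BJ)/def2-SVP moves the barrier, counted from the reactant at its lowest located minimum, by 0.9 kcal/mol: the two values count as about the same; both barriers are in electronic energy in the gas phase. For the second basis set, set against B3LYP-D3(BJ)/def2-SVP, B3LYP-D3(BJ)/def2-TZVP//B3LYP-D3(BJ)/def2-SVP lowers the barrier, counted from the reactant at its lowest located minimum, by 2.3 kcal/mol; both barriers are in electronic energy in the gas phase. Turning to the functionals, set against B3LYP-D3(BJ)/def2-SVP, PBE0-D3(BJ)/def2-SVP//B3LYP-D3(BJ)/def2-SVP moves the barrier, counted from the reactant at its lowest located minimum, by 0.9 kcal/mol: the two values count as about the same; both barriers are in electronic energy in the gas phase. For the remaining level, set against B3LYP-D3(BJ)/def2-SVP, ωB97X-D/def2-SVP//B3LYP-D3(BJ)/def2-SVP raises the barrier, counted from the reactant at its lowest located minimum, by 4.1 kcal/mol; both barriers are in electronic energy in the gas phase.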